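The reactant `C[C:8]1(C)O[C:1](N)=[CH:9][C:4]1=[O:6]` is a five-membered ring that holds one oxygen atom. C8 is a ring carbon with two methyl groups; it is bonded to the ring oxygen on one side and to the carbonyl carbon C4 on the other. C4 carries the carbonyl oxygen O6 and is joined to C9, the ring carbon with one hydrogen. C9 is drawn with a double bond to C1, and C1 bears the amino group and is bonded to the ring oxygen as well. In the product `C[C:8]1(C)O[C:1]1(N)[CH:9]=[C:4]=[O:6]` the bond C8-C4 breaks and the bond C8-C1 forms. The ring oxygen, C8 and C1 then make up a three-membered ring, and C9, C4 and O6 hang from C1 as an open chain of cumulated double bonds. In the drawn structures C1-C9 drops to a single bond and C4-C9 rises to a double bond. The reacting atoms C8, C1, C9 and C4 form a ring of four atoms at the transition state.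

The forecaster pictured C8 bridging C4 and C1 in a single transition state, and it expected no intermediate on the way. The forecaster reasoned that the ring oxygen next to C8 would take up positive character as C8 leaves C4. It thought that the electrons of the breaking bond would flow toward C4 and O6. The forecaster concluded that the breaking bond should loosen ahead of the closing one. The forecaster judged that the product should lie above the reactant in energy, so that the transition state would look like the product. The forecaster argued that the barrier would have to exceed this energy difference, and it expected the oxygen and amino groups to temper it somewhat.

Two conventions come before the numbers: what follows is electronic energy at B3LYP-D3(BJ)/def2-SVP in the gas phase wherever nothing else is named, with each barrier counted from the minimum at the reactant end of the path, and bond orders are Wiberg bond orders in the IAO basis. The place to look is C8 and its two partners, C4 and C1. On the way up, at 27% of the stretch of the path in which the bonds change the electronic energy at B3LYP-D3(BJ)/def2-SVP in the gas phase is 60.3 kcal/mol above the minimum at the reactant end of the path, with C8-C1 at 2.06 Å (bond order 0.07), C8-C4 at 1.97 Å (0.64). How high is the top of the path? The calculation gives a barrier of 77.3 kcal/mol in electronic energy above the minimum at the reactant end of the path at B3LYP-D3(BJ)/def2-SVP in the gas phase. A single-point energy on the same geometry gives a barrier of 77.8 kcal/mol in electronic energy above the minimum at the reactant end of the path at ωB97M-V/def2-TZVP//B3LYP-D3(BJ)/def2-SVP in the gas phase. On the height: the blind forecast of 42.0 kcal/mol for the barrier in electronic energy above the minimum at the reactant end of the path at B3LYP-D3(BJ)/def2-SVP in the gas phase came out 35.3 kcal/mol too low. Where does this top lie among the bond changes? On the position: the blind forecast that the transition state would be late holds: judged by how far the bond changes have come, the transition state is late. Beyond the top the same two distances at C8 are the ones to read, now close to the product end, where at 96% of the stretch of the path in which the bonds change the electronic energy at B3LYP-D3(BJ)/def2-SVP in the gas phase is 64.4 kcal/mol above the minimum at the reactant end of the path, with C8-C1 at 1.58 Å (bond order 0.83), C8-C4 at 2.57 Å (0.02). On the course of the path as a whole: the blind forecast that the path would run in one stage holds: along the path the bonds change in one stage. On the sequence of the two bonds at C8: the forecast that C8-C4 would change before C8-C1 along the path has the numbers leaning its way: they put C8-C4 ahead on the way up, though not by enough on every measure for a firm call.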